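Reading the drawing of `CC(C)OC[CH2:7][C:6](=O)[CH:1]=[N+:3]=[N-:2]>>CC(C)OC[CH2:7][CH:1]=[C:6]=O.[N:3]#[N:2]` at the reacting atoms: C1 carries one hydrogen and the diazo group, with the formal plus on N3 and the formal minus on terminal N2. C1 is bonded to C6, the carbonyl carbon. The third bond at C6 goes to C7, a methylene carbon that opens the side chain.

The step drawn here, read from left to right, is a Wolff rearrangement.

The reactant is a ketone with its carbonyl carbon C6 flanked by C1 and C7, one side ending in the diazo group and the other in the chain. That chain runs from C7 through a second methylene carbon to an ether oxygen, which carries an isopropyl group. From the second methylene carbon outward, the chain is drawn the same on both sides of the arrow. One molecule stands on the left and two stand on the right.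

Two bonds break: C1-N3 and C7-C6. Loss of C1-N3 frees N3 and N2 as a nitrogen molecule, and N3-N2, drawn double in the reactant, is a triple bond there. One bond forms: C7-C1, so the chain has changed its carbon, from C6 to C1. C6-C1 rises to a double bond. The organic product is a ketene: C1 bears its hydrogen, the chain through C7 and the new double bond, while C6 bears only C1 and its oxygen, with a double bond to each.

Counted from the reactant at its lowest located minimum; in this class one molecule passes through the saddle point; all at B3LYP-D3(BJ)/def2-SVP in the gas phase, the geometries and harmonic frequencies too. Added here is the change in zero-point energy, the energy that a molecule's vibrations keep even at absolute zero. A correction of -3.7 kcal/mol leads from 43.5 kcal/mol in electronic energy to 39.8 kcal/mol with zero-point energy. Four in five of 104 counted reactions of the class show a correction from -3.9 kcal/mol to -3.3 kcal/mol, median -3.6 kcal/mol. A margin of 0.3 kcal/mol around the electronic barrier less 3.6 kcal/mol took in at least four in five of these reactions: keep it for a further reaction. What the median correction gives here, 39.9 kcal/mol, misses the computed 39.8 kcal/mol by 0.1 kcal/mol: inside the margin. B3LYP-D3(BJ)/def2-SVP puts this step's electronic barrier too high: on the same geometries ωB97M-V/def2-TZVP gives 32.4 kcal/mol.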